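What could the forecaster see, and what could it not? It could see the drawn structures and the bonds that change, and it could see none of the calculation's numbers.

The step as drawn runs `COC[CH2:4][CH2:8][O:9][C:1](SC)=[S:6]>>COC[CH:4]=[CH2:8].CS[C:1](=[O:9])[SH:6]`. As drawn, from left to right, this step is a Chugaev elimination. On the left, a methoxy group opens a chain that runs through a methylene group to C4 and on to C8. C8 carries O9, and O9 is joined to C1, which bears a methylthio group and a double bond to S6. H4 is one of the hydrogens on C4. On the right stand the alkene `[CH2:8]=[CH:4]COC` and `CS[C:1](=[O:9])[SH:6]`, with the former H4 now on S6. H4-C4 breaks, H4-S6 forms and C8-O9 breaks, while C4-C8 rises to a double bond, O9-C1 rises to a double bond and C1-S6 drops to a single bond. The reacting atoms form a ring of six atoms at the transition state.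

Three things have to be known: how high the barrier stands, how long the breaking bonds are at the saddle point, and what kind of transition state this is.

The forecaster reasoned that the methoxymethyl group on C4 would do little for positive charge at C8. It concluded that the barrier should get no help from that group and should come from bond reorganization. The forecaster expected C8-O9 to be substantially stretched at the transition state, since the oxygen would have to take up negative charge. It expected H4-C4 to be well broken too. The forecaster concluded that the transition state should be central, because both bonds would be considerably stretched and the alkene partly formed.

How high, then, is the barrier? The terms have to be fixed before an answer can mean anything: energies are given in free energy (low modes after Grimme, 1 atm) at B3LYP-D3(BJ)/def2-SVP in the gas phase, unless something else is named, and a barrier is counted from the minimum at the reactant end of the path. The calculation arrives at a 36.7 kcal/mol barrier in free energy (low modes after Grimme, 1 atm) above the minimum at the reactant end of the path at B3LYP-D3(BJ)/def2-SVP in the gas phase. The blind forecast of 37.0 kcal/mol for the barrier in free energy (low modes after Grimme, 1 atm) above the minimum at the reactant end of the path at B3LYP-D3(BJ)/def2-SVP in the gas phase lies 0.3 kcal/mol over the calculated value and counts as a hit.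

What does the whole step come to, from one end to the other? The answer is a reaction energy in free energy (low modes after Grimme, 1 atm) between the minima at the two ends of the path at B3LYP-D3(BJ)/def2-SVP in the gas phase that comes to 8.2 kcal/mol.

Now the bond that H4 must leave. The optimised structures show an H4-C4 distance of 1.10 Å at the reactant end of the path and an H4-C4 distance of 1.25 Å at the transition state. The forecast of 1.35 Å for H4-C4 is 0.10 Å longer than the calculated value and counts as a hit.

Next, the bond to the departing oxygen. The same two points of the path carry a C8-O9 distance of 1.44 Å at the reactant end of the path and a C8-O9 distance of 2.08 Å at the transition state. The forecast of 1.90 Å for C8-O9 is 0.18 Å shorter than the calculated value.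

How close has H4 come to S6? The path offers an H4-S6 distance of 1.78 Å and an H4-S6 distance of 1.35 Å at the product end of the path.

Lengths at one point do not yet say what moves there, so the motion has to be asked about. The saddle point has a single imaginary frequency of 507i cm-1. Of the stretching of the three forming and breaking bonds in the imaginary mode, H4-S6 makes up 47%; of the stretching of the three forming and breaking bonds in the imaginary mode, H4-C4 makes up 38%; of the stretching of the three forming and breaking bonds in the imaginary mode, C8-O9 makes up 15%.

Does anything interrupt the way from one end to the other? The path has a single stage.

How far has each bond come? Here the bond orders are of Wiberg's kind, in the IAO basis and the charges are IAO charges. The saddle point has H4-S6 with a bond order of 0.34 at the transition state, H4-C4 with a bond order of 0.55 and C8-O9 with a bond order of 0.31. The ring also holds C4-C8 with a bond order of 1.35, O9-C1 with a bond order of 1.54 and C1-S6 with a bond order of 1.27.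

And the hydrogen in transit, what does it carry? The calculation has 0.14 e on H4 at the reactant end of the path and 0.17 e on H4 at the transition state.

The bond orders still have to be set against their end points. H4-S6 has covered 35% of the way to its product bond order; H4-C4 has covered 41% of the way to its product bond order; C8-O9 has covered 66% of the way to its product bond order. At the transition state, C8-O9 is further along than H4-S6, and at the transition state, H4-C4 is less advanced than C8-O9. On average the three forming and breaking bonds stand at 47% of their change in bond order at the transition state, with a synchronicity of 0.80 at the transition state. The blind forecast that the transition state would be central holds: this is a central transition state.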